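Question: for the exchange `C=[CH:5]C.[H]/N=[C:4](/C)[N:1](C)N>>C=[C:5](C)[N:1](C)N.[H]/N=[CH:4]/C`, how high is the barrier, how long are the two forming bonds at the saddle point, and what does the transition state look like?

The forecaster thought at once of a four-centre exchange between two closed-shell molecules. The forecaster reasoned that nothing in the two partners would help such a ring of reacting atoms, and that a strong vinylic bond to hydrogen would have to be given up. It reasoned that the lone pair on N1 could begin to attack C5, and that C4 could accept H5 with hydride-like character. The forecaster judged that this help would take something off the barrier, and it concluded that the barrier should remain very high all the same. The forecaster expected the hydrogen to sit between the two carbon atoms and to be close to C4. For N1-C5 the forecaster pictured a partly made bond, since N1 would have to bridge C4 and C5. The forecaster inferred from both guesses that the transition state should be late.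

What the drawn structures show is this. In the reactants `C=[CH:5]C` and `[H]/N=[C:4](/C)[N:1](C)N`, C5 carries H5 and C4 carries N1. In the products `C=[C:5](C)[N:1](C)N` and `[H]/N=[CH:4]/C`, the partners are exchanged. C4-H5 and N1-C5 form. C5-H5 and N1-C4 break. The reacting atoms make a ring of four atoms at the transition state.

Bond orders (Wiberg, IAO basis) and IAO charges are ours, at B3LYP-D3(BJ)/def2-SVP on the geometries of the RGD1 data set. The saddle point and the energies are that set's own: electronic energies at B3LYP-D3/TZVP in the gas phase, each side as the set optimised it, each molecule on its own. The set assigned the saddle point to this reaction with a trained classifier, and it reports no path followed from it at a DFT level.

The geometry comes before the energies. The optimised saddle point has C4-H5 at 1.53 Å at the transition state. On this carbon-hydrogen distance, the forecast of 1.35 Å for C4-H5 is 0.18 Å shorter than the calculated value. The bond to nitrogen is the next to ask about, and the same structure shows N1-C5 at 1.58 Å. The forecast of 1.60 Å for N1-C5 is 0.02 Å longer than the calculated value and counts as a hit. The two breaking bonds appear as C5-H5 at 1.32 Å and N1-C4 at 1.71 Å.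

The bond orders tell how far each bond has come. For the forming pair, C4-H5 has made 33% of its change in bond order, and N1-C5 has made 75% of its change in bond order. For the breaking pair, C5-H5 has made 46% of its change in bond order, and N1-C4 has made 43% of its change in bond order. Over the whole ring, on average the four forming and breaking bonds stand at 49% of their change in bond order. As to the look of the transition state, the blind forecast that the transition state would be late does not hold: the saddle point is central.

Now the energies. Between the two sides the calculation finds a reaction energy that comes to 9.0 kcal/mol. The back reaction has a reverse barrier above the separate products that comes to 79.9 kcal/mol. The forward step has a barrier above the separate reactants that comes to 88.9 kcal/mol. For this height, the blind forecast of 88.0 kcal/mol for the barrier lies 0.9 kcal/mol under the calculated value and counts as a hit.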